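In `O=[C:2]=[CH:3]Cl.O=[C:9]=[CH:1]Cl>>O=[C:2]1[C@H:3](Cl)[C:9](=O)[C@@H:1]1Cl`, you can read the groups straight off the drawing: C3 and C1 each carry one chlorine and one hydrogen, and C2 and C9 each carry a doubly bonded oxygen.

The step drawn here, read from left to right, is a [2+2] cycloaddition of two ketenes to a cyclobutane-1,3-dione.

What stands on the left? One molecule twice, `O=C=CCl`, with C2 and C3 in one copy and C9 and C1 in the other. What stands on the right? You find `O=[C:2]1[C@H:3](Cl)[C:9](=O)[C@@H:1]1Cl`, a four-membered ring in which the two carbonyl carbons alternate with the two carbons that bear chlorine. Which bonds are new? C3-C9 forms and C2-C1 forms, each joining the chlorine-bearing carbon of one molecule to the carbonyl carbon of the other. And what is gone? Two double bonds: C3-C2 drops to a single bond, and C1-C9 drops to a single bond. In the product, you see C3 and C1 drawn as stereocentres.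

Each reaction energy is taken between the separate, relaxed molecules of the two sides; both levels are run on one set of geometries, from B3LYP-D3(BJ)/def2-SVP; the comparison is of electronic energies in the gas phase.

For this step the calculation gives a reaction energy of -32.9 kcal/mol at B3LYP-D3(BJ)/def2-SVP and of -27.0 kcal/mol at B3LYP-D3(BJ)/def2-TZVP: a shift of +5.9 kcal/mol.

Over 52 counted steps of this class, shifts run from +6.0 kcal/mol to +8.0 kcal/mol in eight cases of ten, with a median of +6.9 kcal/mol; among those counted, this step lies under that span.

Given a further step of the class, add 6.9 kcal/mol to its reaction energy at B3LYP-D3(BJ)/def2-SVP to estimate the one at B3LYP-D3(BJ)/def2-TZVP, with a margin of 1.1 kcal/mol, that span's farthest reach from its median; it is the shift's spread that the margin measures: how near either level comes to the true value is another matter.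

This step by the rule: -32.9 kcal/mol plus 6.9 kcal/mol comes to -26.0 kcal/mol, where B3LYP-D3(BJ)/def2-TZVP gives -27.0 kcal/mol; the difference, 1.0 kcal/mol, is inside the margin; since the margin is the span's longer side, a step beyond the end nearer the median can still lie inside it. B3LYP-D3(BJ)/def2-TZVP puts this step's reaction energy too high: on the same geometries ωB97M-V/def2-TZVP gives -32.9 kcal/mol.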